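How high is the barrier of the step `N#Cc1ccc(-c2cnc[c:4]([N:3]=[N+:8]=[N-:7])[n:9]2)cc1>>N#Cc1ccc(-c2cnc[c:4]3[n:3][n:8][n:7][n:9]23)cc1`, and how does the number change with its starting point, level of theory and medium?

C4 carries the azide chain N3, N8, N7, with N7 at its free end. N9 is the ring nitrogen bonded to C4, and the other ring neighbour of N9 carries the cyanophenyl group. The central ring of the reactant has six atoms, two of them nitrogen. N9-N7 is the new bond. The product has a five-membered ring of four nitrogens and one carbon, fused to the six-membered ring.

The step drawn here, read from left to right, is an azide-tetrazole ring closure.

The forecaster reasoned that the lone pair on N9 would be the nucleophile and that N7 would be the electrophilic terminus. It reasoned that the barrier would depend on how nucleophilic N9 is and on how well the azide could reach a syn geometry over N9. In the lowest reactant minimum the azide was expected to lie anti to N9, so some torsional cost should be folded into the barrier. The second ring nitrogen and the cyanophenyl group were expected to make N9 a weaker donor, which would push the barrier up a little.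

For the end of the step, the forecaster thought that the tetrazole ring should bring some stabilization. It also thought that the stability of the linear azide would be lost and, mistakenly, that a formal positive charge on N9 would be a burden in an electron-poor ring; N9 carries no formal charge in the drawn product. The forecaster concluded that the two forms should lie close in energy in the gas phase, with the fused form slightly downhill.

As a convention, unless something else is named, an energy here is an electronic energy at ωB97M-V/def2-TZVP on geometries from B3LYP-D3(BJ)/def2-SVP in the gas phase and a barrier is counted from the reactant at its lowest located minimum. The climb to the saddle point comes out as a 21.1 kcal/mol barrier at ωB97M-V/def2-TZVP//B3LYP-D3(BJ)/def2-SVP in the gas phase, in electronic energy, above the reactant at its lowest located minimum. The blind forecast of 23.0 kcal/mol for the barrier in electronic energy above the reactant at its lowest located minimum at ωB97M-V/def2-TZVP//B3LYP-D3(BJ)/def2-SVP in the gas phase came out 1.9 kcal/mol too high, which counts as a hit.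

The path's own end offers a second starting point, with a 21.1 kcal/mol barrier at ωB97M-V/def2-TZVP//B3LYP-D3(BJ)/def2-SVP in the gas phase, in electronic energy, above the minimum at the reactant end of the path.

Now the level of theory: one set of structures, the saddle point and the minima on both sides as optimised at B3LYP-D3(BJ)/def2-SVP, gives a barrier in electronic energy above the reactant at its lowest located minimum in the gas phase of 22.0 kcal/mol at B3LYP-D3(BJ)/def2-SVP, 19.6 kcal/mol at B3LYP/6-31G(d), 24.3 kcal/mol at M06-2X/def2-TZVP, 23.6 kcal/mol at ωB97X-D/def2-SVP and 21.1 kcal/mol at ωB97M-V/def2-TZVP. Taking the levels in turn, set against B3LYP-D3(BJ)/def2-SVP, B3LYP/6-31G(d)//B3LYP-D3(BJ)/def2-SVP lowers the barrier, counted from the reactant at its lowest located minimum, by 2.4 kcal/mol; both barriers are in electronic energy in the gas phase. Next, set against B3LYP-D3(BJ)/def2-SVP, M06-2X/def2-TZVP//B3LYP-D3(BJ)/def2-SVP raises the barrier, counted from the reactant at its lowest located minimum, by 2.3 kcal/mol; both barriers are in electronic energy in the gas phase. For the remaining level, set against B3LYP-D3(BJ)/def2-SVP, ωB97X-D/def2-SVP//B3LYP-D3(BJ)/def2-SVP raises the barrier, counted from the reactant at its lowest located minimum, by 1.6 kcal/mol; both barriers are in electronic energy in the gas phase.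

Solvent models come last. The barrier, counted from the reactant at its lowest located minimum, falls by 1.1 kcal/mol on the way from the gas phase into a conductor-like polarizable continuum model of acetonitrile, at B3LYP-D3(BJ)/def2-SVP, in electronic energy, and the barrier, counted from the reactant at its lowest located minimum, falls by 2.0 kcal/mol on the way from the gas phase into the SMD (solvation model based on density) continuum model of acetonitrile, at B3LYP-D3(BJ)/def2-SVP, in electronic energy. The second solvent gets the same two treatments. The barrier, counted from the reactant at its lowest located minimum, moves by 0.5 kcal/mol on the way from the gas phase into a conductor-like polarizable continuum model of toluene, at B3LYP-D3(BJ)/def2-SVP, in electronic energy: the two values count as about the same. The barrier, counted from the reactant at its lowest located minimum, falls by 1.2 kcal/mol on the way from the gas phase into the SMD (solvation model based on density) continuum model of toluene, at B3LYP-D3(BJ)/def2-SVP, in electronic energy.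

The step ends on a -0.7 kcal/mol reaction energy at ωB97M-V/def2-TZVP//B3LYP-D3(BJ)/def2-SVP in the gas phase, in electronic energy, between the minima at the two ends of the path. It also shows a -0.8 kcal/mol reaction energy at ωB97M-V/def2-TZVP//B3LYP-D3(BJ)/def2-SVP in the gas phase, in electronic energy, between the reactant and the product, each at its lowest located minimum. It further shows a 5.2 kcal/mol reaction energy at B3LYP-D3(BJ)/def2-SVP in the gas phase, in electronic energy, between the minima at the two ends of the path. The blind forecast of -3.0 kcal/mol for the reaction energy in electronic energy between the reactant and the product, each at its lowest located minimum at ωB97M-V/def2-TZVP//B3LYP-D3(BJ)/def2-SVP in the gas phase came out 2.2 kcal/mol too low.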